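The question is how high the barrier of the step `C=C[N:8]=[N+:3]=[N-:2].C/[CH:7]=[CH:4]/[N+](=O)[O-]>>C=C[N:8]1[N:3]=[N:2][C@H:7](C)[C@H:4]1[N+](=O)[O-]` stands, how long its two forming bonds are at the transition state, and how far along the path that transition state lies.

The forecaster judged that the nitro group on C4 would make the alkene strongly electron-poor. It reasoned that the methyl-bearing carbon C7 would then be the electrophilic end. The forecaster mistakenly argued that N2 would carry the most available lone-pair character of the azide, whose nucleophilic end is in fact the substituted nitrogen N8, and from that premise it reasoned that N2 should lead the attack on C7 and the bond from N8 to C4 should lag. It thought that the vinyl group on N8 would raise the barrier slightly. It reasoned that the nitro group would compensate by lowering the acceptor orbital of the alkene. The forecaster assumed that an azide addition of this kind would carry an intrinsic electronic barrier. It reasoned that the loss of translational and rotational freedom would add an entropic penalty, so the free-energy barrier should stand well above the electronic one. The forecaster inferred a definite value for that free-energy barrier from these thoughts. The forecaster pictured N2-C7 as fairly well advanced and N8-C4 as still long at the transition state. It concluded that both bonds would still be clearly unformed and both reactants only moderately distorted, and that the transition state would sit roughly midway between reactants and product.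

The step drawn here, read from left to right, is a 1,3-dipolar cycloaddition of an azide to an alkene.

Partner A is `C=C[N:8]=[N+:3]=[N-:2]`, which bears N2, N3 and N8, and partner B is `C/[CH:7]=[CH:4]/[N+](=O)[O-]`, which bears C4 and C7. The drawn product holds a five-membered ring. Its members are N8, N3, N2, C7 and C4. N8 keeps the vinyl group, C4 keeps the nitro group and C7 keeps the methyl group. Two bonds form, N8-C4 and N2-C7. N8-N3 drops to a single bond, and C4-C7 drops to a single bond as well.

In the calculation, the path has a single stage, and its saddle point carries a single imaginary frequency of 398i cm-1.

Take the new bond from N8 to C4. The optimised structure has N8-C4 at 2.13 Å at the transition state. The forecast of 2.45 Å for N8-C4 proved 0.32 Å too long. The path finishes with N8-C4 at 1.43 Å at the product end of the path.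

The second new bond joins N2 and C7. Here the saddle point shows N2-C7 at 2.03 Å at the transition state. The forecast of 2.05 Å for N2-C7 proved 0.02 Å too long, which counts as a hit. The closed ring holds N2-C7 at 1.48 Å at the product end of the path.

How far have the bonds come? The charges are IAO charges and the bond orders are of Wiberg's kind, in the IAO basis, at B3LYP-D3(BJ)/def2-SVP. The two forming bonds carry a bond order of 0.33 for N8-C4 at the transition state and a bond order of 0.42 for N2-C7. Within the partners the structure shows a bond order of 1.39 for N8-N3, a bond order of 1.44 for C4-C7 and a bond order of 2.08 for N3-N2. N8-C4 stands at 32% of its change in bond order, and N2-C7 stands at 42% of its change in bond order. On average the two forming bonds stand at 37% of their change in bond order. The blind forecast that the transition state would be central does not hold: the transition state is early.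

Now the frontier orbitals of the separate partners. Partner A has the HOMO of partner A at -6.6 eV at B3LYP-D3(BJ)/def2-SVP and the LUMO of partner A at -1.1 eV at B3LYP-D3(BJ)/def2-SVP. Partner B has the HOMO of partner B at -8.0 eV at B3LYP-D3(BJ)/def2-SVP and the LUMO of partner B at -2.4 eV at B3LYP-D3(BJ)/def2-SVP. The gap from the HOMO of partner B to the LUMO of partner A at B3LYP-D3(BJ)/def2-SVP, 6.8 eV, is larger than the gap from the HOMO of partner A to the LUMO of partner B at B3LYP-D3(BJ)/def2-SVP, 4.2 eV.

What remains is the energy of the step, starting with the cost of bringing each partner into its saddle-point shape. Before any energy, the convention: what follows is free energy (harmonic, 1 M) at ωB97M-V/def2-TZVP on geometries from B3LYP-D3(BJ)/def2-SVP in the gas phase, with each barrier counted from the separated molecules, wherever nothing else is named. The electronic distortion energy of partner A at B3LYP-D3(BJ)/def2-SVP in the gas phase, 23.8 kcal/mol, is larger than that of partner B, 9.3 kcal/mol. Against this cost stands an electronic interaction energy of -19.5 kcal/mol between the two distorted partners at the transition state at B3LYP-D3(BJ)/def2-SVP in the gas phase.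

Over the whole step, the calculation gives a reaction energy of -17.8 kcal/mol at ωB97M-V/def2-TZVP//B3LYP-D3(BJ)/def2-SVP in the gas phase, in free energy (harmonic, 1 M), between the separate, relaxed molecules of the two sides.

Now the height of the climb. The electronic surface has a 13.7 kcal/mol barrier at B3LYP-D3(BJ)/def2-SVP in the gas phase, in electronic energy, above the separated molecules. One set of structures, the saddle point and the minima on both sides as optimised at B3LYP-D3(BJ)/def2-SVP, gives a barrier in free energy (harmonic, 1 M) above the separated molecules in the gas phase of 25.3 kcal/mol at B3LYP-D3(BJ)/def2-SVP, 24.2 kcal/mol at B3LYP-D3(BJ)/6-31G(d), 33.5 kcal/mol at M06-2X/def2-TZVP, 28.4 kcal/mol at PBE0-D3(BJ)/def2-TZVP and 31.5 kcal/mol at ωB97M-V/def2-TZVP. The blind forecast of 28.0 kcal/mol for the barrier in free energy (harmonic, 1 M) above the separated molecules at ωB97M-V/def2-TZVP//B3LYP-D3(BJ)/def2-SVP in the gas phase proved 3.5 kcal/mol too low.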